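The bonds to be made and broken in `CC[C@@:4]1(C2CCCC2)[CH2:3][C:2](=O)[O:6]1>>CC[C:4](C1CCCC1)=[CH2:3].O=[C:2]=[O:6]` are C3-C2 and C4-O6, which break, and C3-C4 and O6-C2, which each rise to a double bond. The step drawn here, read from left to right, is a loss of carbon dioxide from a beta-lactone ([2+2] cycloreversion to an alkene).

On the left stands one molecule, a lactone with a four-membered ring of C2, C3, C4 and O6. Across that ring, C3 and O6 share no bond, and neither do C2 and C4. C2 is the carbonyl carbon: it carries a doubly bonded oxygen outside the ring, and its two ring bonds go to O6 and to C3. C3 is a plain methylene carbon with two hydrogens, linking C2 to C4. O6 is the ring oxygen, held by single bonds between C2 and C4. C4 carries no hydrogen. Its four bonds go to C3, to O6, to an ethyl group and to a cyclopentyl group, which is joined through one of its five ring carbons. This makes C4 a quaternary stereocentre, drawn with one defined configuration, and it is the one stereocentre in the molecule. The ethyl and cyclopentyl groups hold no bond that changes.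

On the right stand two molecules. The new carbon-carbon double bond is C3-C4: C3 is now a terminal methylene end, and C4 bears the ethyl and cyclopentyl groups and is no longer a stereocentre. The other new double bond is O6-C2, and C2 now bears two doubly bonded oxygens, O6 and the old carbonyl oxygen, as carbon dioxide.

Barriers from the reactant at its lowest located minimum, in electronic energy, in the gas phase, on geometries optimised at B3LYP-D3(BJ)/def2-SVP. The barrier of this step: 36.9 kcal/mol at M06-2X/def2-TZVP; 36.6 kcal/mol at ωB97M-V/def2-TZVP; the move, -0.3 kcal/mol. That move has a median of -0.6 kcal/mol in its class (166 steps computed alike) and runs from -1.2 kcal/mol to 0.0 kcal/mol in eight of ten: this step lies inside that span. The barrier at M06-2X/def2-TZVP with the class's median added came within 0.6 kcal/mol of the barrier at ωB97M-V/def2-TZVP in eight of ten or more of these steps: allow for as much on a next step of the class. This step's own sum, 36.3 kcal/mol, misses its barrier at ωB97M-V/def2-TZVP by 0.3 kcal/mol: within the allowance.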